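Question: how does the open chain `[H]/N=C(\N)N/C(N)=C\O` pass in one step into `[H]/N=C1/N[C@@]1(N)[C@H](N)O`, in what sequence do its bonds change, and how high is the barrier?

The labelled reaction is `[H]/N=[C:2](/N/[C:1](N)=[CH:5]\O)[NH2:4]>>[H]/N=[C:2]1/N[C@@:1]1(N)[C@@H:5](O)[NH2:4]`. Start with the groups as drawn. C2 is an amidine-type carbon: it carries an imine nitrogen by a double bond, the amino group N4, and a nitrogen with one hydrogen that links it to C1. C1 bears an amino group of its own and is joined by a double bond to C5. C5 carries a hydroxyl group and a hydrogen. In the product, C2, C1 and the linking nitrogen make up a ring of three atoms, and C5 stands outside it with the hydroxyl group, a hydrogen and N4. Two bonds form and one breaks. C2-C1 forms and closes the small ring. N4-C5 forms. C2-N4 breaks. C1-C5 drops to a single bond. At the transition state the reacting atoms C2, C1, C5 and N4 make a ring of four atoms.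

What would one expect from the structures alone? The forecaster reasoned that the reactant has an extended conjugated system and that the product gives it up for a small ring. It therefore expected the product to lie above the reactant and the transition state to be late. For the sequence, the forecaster argued that C1 should be able to attack C2 while the amidine was still intact. It reasoned that N4 would become a leaving group only once C2 had turned tetrahedral and charge had gathered there. So the forecaster expected C2-C1 to change before C2-N4, and it pictured a path in two stages, an addition and then a migration of the amino group. The forecaster thought that the small ring, the lost conjugation and the shift of the amino group would all add to the barrier, with no solvent that could steady the separated charge.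

Now the computed path, from the reactant end. As a convention, energies are given in electronic energy at B3LYP-D3(BJ)/def2-SVP in the gas phase, unless something else is named, and a barrier is counted from the minimum at the reactant end of the path. For the bonds, the charges are IAO charges and the bond orders are of Wiberg's kind, in the IAO basis. The thing to look at on the way up is the distance between the two carbons that close the ring, set against the bond that N4 still has to C2: at 23% of the stretch of the path in which the bonds change the electronic energy at B3LYP-D3(BJ)/def2-SVP in the gas phase is 59.6 kcal/mol above the minimum at the reactant end of the path, with C2-C1 at 1.82 Å (bond order 0.28), N4-C5 at 2.30 Å (0.07), C2-N4 at 1.46 Å (0.98).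

Where does the saddle point lie? The transition state comes at 51% of the stretch of the path in which the bonds change. On that position, the blind forecast that the transition state would be late does not hold: judged by how far the bond changes have come, the transition state is central. The top of the path stands at a barrier of 83.2 kcal/mol in electronic energy above the minimum at the reactant end of the path at B3LYP-D3(BJ)/def2-SVP in the gas phase. A single-point energy on the same geometries gives a barrier of 81.9 kcal/mol in electronic energy above the minimum at the reactant end of the path at ωB97M-V/def2-TZVP//B3LYP-D3(BJ)/def2-SVP in the gas phase. As to the height, the blind forecast of 45.0 kcal/mol for the barrier in electronic energy above the minimum at the reactant end of the path at B3LYP-D3(BJ)/def2-SVP in the gas phase came out 38.2 kcal/mol too low.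

Beyond the top, the bond to watch is the one that ties N4 to its old carbon, beside the one to its new carbon: at 74% of the stretch of the path in which the bonds change the electronic energy at B3LYP-D3(BJ)/def2-SVP in the gas phase is 71.1 kcal/mol above the minimum at the reactant end of the path, with C2-C1 at 1.48 Å (bond order 0.87), N4-C5 at 1.57 Å (0.87), C2-N4 at 1.78 Å (0.44).

Do the bonds change one after the other? C2-C1 is half changed at 34% of the stretch of the path in which the bonds change, and C2-N4 is half changed at 67% of that stretch. The blind forecast that C2-C1 would change before C2-N4 along the path holds: along the path C2-C1 changes before C2-N4. The amino group's new bond can be placed as well: along the path N4-C5 changes before C2-N4. What remains is the shape of the path: the blind forecast that the path would run in two stages does not hold: the path has a single stage.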